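Which bonds change in `C/[N:2]=[C:4](\C)[O:6][c:3]1ccccc1C(=O)C(F)(F)F>>C[N:2]([C:4](C)=[O:6])[c:3]1ccccc1C(=O)C(F)(F)F`, and how large is the barrier of this step?

As drawn, from left to right, this step is a Chapman rearrangement.

The bond to be made is C3-N2 and the bond to be broken is C3-O6. Both belong to C3, a carbon of the benzene ring. The reactant `C/[N:2]=[C:4](\C)[O:6][c:3]1ccccc1C(=O)C(F)(F)F` is an aryl imidate. O6 links C3 to C4; C4 also bears a methyl group and is double-bonded to N2, and N2 carries a second methyl group. The three atoms O6, C4 and N2 thus form a chain with C3 bonded at the O6 end, and N2, at the other end, is the atom that takes up C3. The ring carbon next to C3 bears a trifluoroacetyl group, a ketone carbonyl joined to a trifluoromethyl group, and this group has no bond on the list of changes. The benzene ring has six carbons and is present on both sides of the reaction. In the same step O6-C4 rises to a double bond and C4-N2 drops to a single bond. The product `C[C:4](=[O:6])[N:2](C)[c:3]1ccccc1C(=O)C(F)(F)F` is a tertiary amide: N2 now bears C3, C4 and its methyl group, while C4 bears O6 as a carbonyl oxygen along with its own methyl group. C3 now carries N2 in the place of O6. Neither structure has a formal charge, and the step is the isomerisation of a single molecule.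

The geometries come from B3LYP-D3(BJ)/def2-SVP; the barriers, electronic energies in the gas phase, count from the reactant at its lowest located minimum. Between B3LYP/def2-SVP and B3LYP-D3(BJ)/def2-SVP this step's barrier moves by -0.6 kcal/mol: from 30.8 kcal/mol to 30.2 kcal/mol. Over 117 steps of the class, computed alike, that change has a median of -0.3 kcal/mol; its middle eight tenths run from -1.6 kcal/mol to +0.2 kcal/mol: this step lies inside that span. A small median move, -0.3 kcal/mol: what counts on a next step of this class computed alike is the allowance, 1.3 kcal/mol around the barrier at B3LYP/def2-SVP with the median added: it held in eight of ten or more of these steps. For this step the sum is 30.5 kcal/mol and the barrier at B3LYP-D3(BJ)/def2-SVP 30.2 kcal/mol: 0.3 kcal/mol apart, within the allowance; without the median added the miss is 0.6 kcal/mol; this step is itself among the 117 steps counted.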